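`CO[C:7]1=[CH:6][CH:3]=[CH:9]C1.C[CH:8]=[O:4]`

Two bonds have to be made in this step: C7-C8 forms and C9-O4 forms, and none of the drawn bonds is broken outright. Alongside them, C7-C6 drops to a single bond, C3-C9 drops to a single bond, C8-O4 drops to a single bond, and C6-C3 rises to a double bond. The whole change is written as `CO[C:7]1=[CH:6][CH:3]=[CH:9]C1.C[CH:8]=[O:4]>>CO[C@:7]12C[C@H:9]([CH:3]=[CH:6]1)[O:4][C@@H:8]2C`. The diene `CO[C:7]1=[CH:6][CH:3]=[CH:9]C1` is a five-membered carbon ring that carries a methoxy group on C7, one terminus of its diene unit; its partner is the aldehyde `C[CH:8]=[O:4]`, which reacts through its carbonyl group, C8 and O4. The product `CO[C@@:7]12[CH:6]=[CH:3][C@@H:9](C1)[O:4][C@@H:8]2C` is bicyclic, with O4 as a bridge atom and the methoxy group at the bridgehead C7.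

At the saddle point the reacting atoms form a ring of six atoms, and the arrangement is endo. That saddle point and the minima on both sides of it were optimised at B3LYP-D3(BJ)/def2-SVP in the gas phase; each of the other levels discussed below enters as a single point on those structures.

What remains open is a question of numbers. How high is the barrier of this step, and by how much does the value depend on the level named beside it? One convention is needed here: unless something else is named, an energy here is an electronic energy at B3LYP-D3(BJ)/def2-SVP in the gas phase, and a barrier is counted from the separated molecules.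

The shifts are taken in turn, beginning with the level that shares its exchange-correlation part with the geometry's own. In the calculation, going from B3LYP-D3(BJ)/def2-SVP to B3LYP/6-31G(d)//B3LYP-D3(BJ)/def2-SVP, in electronic energy in the gas phase, raises the barrier, counted from the separated molecules, by 6.3 kcal/mol. With the triple-zeta basis set, going from B3LYP-D3(BJ)/def2-SVP to B3LYP-D3(BJ)/def2-TZVP//B3LYP-D3(BJ)/def2-SVP, in electronic energy in the gas phase, raises the barrier, counted from the separated molecules, by 3.9 kcal/mol. For the third of these levels, going from B3LYP-D3(BJ)/def2-SVP to M06-2X/def2-TZVP//B3LYP-D3(BJ)/def2-SVP, in electronic energy in the gas phase, raises the barrier, counted from the separated molecules, by 4.0 kcal/mol. For the fourth, going from B3LYP-D3(BJ)/def2-SVP to PBE0-D3(BJ)/def2-TZVP//B3LYP-D3(BJ)/def2-SVP, in electronic energy in the gas phase, moves the barrier, counted from the separated molecules, by 0.2 kcal/mol, which counts as about the same.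

What this case shows is confined to these levels and this one saddle point. As for the barriers themselves, with the saddle point and the minima on both sides kept as optimised at B3LYP-D3(BJ)/def2-SVP, the barrier in electronic energy above the separated molecules in the gas phase comes to 20.9 kcal/mol at B3LYP-D3(BJ)/def2-SVP, 27.2 kcal/mol at B3LYP/6-31G(d), 24.8 kcal/mol at B3LYP-D3(BJ)/def2-TZVP, 24.9 kcal/mol at M06-2X/def2-TZVP and 20.7 kcal/mol at PBE0-D3(BJ)/def2-TZVP.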